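Both members share one carbon skeleton. In `N[C:5](=O)[CH2:4][C:6]1(N)C[CH2:8]1` a three-membered ring carries at C6 an amino group and the methylene C4, and C4 is joined to the carbonyl carbon C5. The step is `N[C:5](=O)[CH2:4][C:6]1(N)C[CH2:8]1>>N[C:5](=O)[CH2:8]C[C:6](N)=[CH2:4]`: the ring bond C6-C8 breaks, C8-C5 forms, C4-C5 breaks, and C6-C4 rises to a double bond. The carbonyl group moves from C4 to C8, and the reacting atoms form a ring of four atoms at the transition state. The second member, `N[C:6]1([CH2:4][C:5](=O)O)C[CH2:8]1`, goes through the same changes. The one difference is the group on C5, an amino group in one case and a hydroxy group in the other. This group sits directly on an atom that receives one bond and gives up another.

From the structures one would expect C5 to act as the centre that is attacked by C8. The forecaster reasoned that the nitrogen of the amino member would feed electron density into the carbonyl group strongly, and that C5 would then accept the new bond reluctantly. The forecaster thought that a hydroxy group would donate less and that its carbonyl carbon should accept C8 more willingly. The forecaster expected the hydroxy member to have the lower barrier. It reasoned that the amino group on C6 would carry much of the burden in both cases, so the gap should stay moderate.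

For the energies, the level is ωB97M-V/def2-TZVP//B3LYP-D3(BJ)/def2-SVP in the gas phase and the energies are given in electronic energy, unless something else is named; a barrier is counted from the minimum at the reactant end of the path. The blind forecast that the hydroxy member would have the lower barrier holds: the barrier in electronic energy above the minimum at the reactant end of the path at ωB97M-V/def2-TZVP//B3LYP-D3(BJ)/def2-SVP in the gas phase for the hydroxy member, 55.1 kcal/mol, is lower than that for the amino member, 62.3 kcal/mol. As for the size of the gap, the blind forecast of 3.0 kcal/mol for the gap by which the hydroxy member would lie below the other, both barriers taken in electronic energy above the minimum at the reactant end of the path at ωB97M-V/def2-TZVP//B3LYP-D3(BJ)/def2-SVP in the gas phase, came out 4.2 kcal/mol too small. Set side by side, the barrier in electronic energy above the minimum at the reactant end of the path at ωB97M-V/def2-TZVP//B3LYP-D3(BJ)/def2-SVP in the gas phase of the hydroxy member lies 7.2 kcal/mol below that of the amino member.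

The transition states come next, and bond orders are Wiberg bond orders in the IAO basis and charges are IAO charges, at B3LYP-D3(BJ)/def2-SVP. The changed group stands on C5, and the bonds to ask about are those that C5 makes and gives up. In the calculation, C8-C5 is further along than C4-C5 at the transition state of the amino member, and at the transition state of the hydroxy member, C8-C5 is further along than C4-C5. The ring bond is set against the same departing bond: C6-C8 is further along than C4-C5 at the transition state of the amino member, and at the transition state of the hydroxy member, C4-C5 is less advanced than C6-C8. On the position along the path, the transition state is central in both members. At the substituted carbon itself, the charge on C5 at the transition state of the amino member, 0.40 e, is more negative than that at the transition state of the hydroxy member, 0.47 e. Elsewhere, the two members are about the same in the mean share of their change in bond order that the three forming and breaking bonds have made, the charge on C8, the charge on C6, the charge on C4 and the synchronicity, all at the transition state. At the end of the step, the reaction energy in electronic energy between the minima at the two ends of the path at ωB97M-V/def2-TZVP//B3LYP-D3(BJ)/def2-SVP in the gas phase for the amino member, -9.4 kcal/mol, is higher than that for the hydroxy member, -10.5 kcal/mol.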